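In `CO[c:1]1o[cH:2][cH:4][cH:6]1` a methoxy group sits on C1, the ring oxygen bridges C1 and C2, and C2, C4 and C6 each carry one hydrogen. In `Fc1ccccc1C[CH:3]=[O:7]` C3 is the carbonyl carbon, double-bonded to O7 and carrying one hydrogen and a methylene group that leads to a fluorinated benzene ring. Two new bonds must join the partners, and their ends can pair in two ways. In the meta pairing C2-C3 forms and C1-O7 forms, as in `CO[c:1]1o[cH:2][cH:4][cH:6]1.Fc1ccccc1C[CH:3]=[O:7]>>CO[C@:1]12O[C@H:2]([CH:4]=[CH:6]1)[C@H:3](Cc1ccccc1F)[O:7]2`. In the ortho pairing C1-C3 forms and C2-O7 forms, as in `CO[c:1]1o[cH:2][cH:4][cH:6]1.Fc1ccccc1C[CH:3]=[O:7]>>CO[C@:1]12O[C@H:2]([CH:4]=[CH:6]1)[O:7][C@@H:3]2Cc1ccccc1F`. Each pairing comes as an endo and an exo path. The four paths are the endo meta, exo meta, endo ortho and exo ortho paths. In all four the reacting atoms form a ring of six atoms. C3-O7 drops to a single bond, C4-C6 rises to a double bond, and C2-C4 and C1-C6 drop to single bonds.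

The forecaster reasoned that the methoxy group on C1 would push electron density onto C2. It reasoned that C2 would be the most nucleophilic site of the ring, that C3 would be the electrophilic end of the carbonyl group and that O7 would be its nucleophilic end. The forecaster argued that the meta pairing would match these polarities and that the methoxy group would stabilise the new centre at C1. It expected that the ortho pairing would work against the polarization of both partners. Both meta barriers should lie well below both ortho barriers. The forecaster thought that contact between the fluorinated ring and the furan would be attractive in the endo arrangement. Each endo path should then lie slightly below its exo partner, with that gap small against the gap between the pairings.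

Unless the sentence names something else, read every energy as electronic energy at ωB97M-V/def2-TZVP on geometries from B3LYP-D3(BJ)/def2-SVP in the gas phase and every barrier as measured from the separated molecules. Now the four barriers. The blind forecast that the barriers would rise in the order the endo meta path, the exo meta path, the endo ortho path and the exo ortho path holds as far as the calculation tells them apart: in rising order of the barrier in electronic energy above the separated molecules at ωB97M-V/def2-TZVP//B3LYP-D3(BJ)/def2-SVP in the gas phase: the exo meta path, 12.6 kcal/mol, and the endo meta path, 13.0 kcal/mol, about the same; the endo ortho path, 22.9 kcal/mol; the exo ortho path, 25.8 kcal/mol. Within the meta pairing, the barrier in electronic energy above the separated molecules at ωB97M-V/def2-TZVP//B3LYP-D3(BJ)/def2-SVP in the gas phase of the endo meta path and that of the exo meta path lie 0.4 kcal/mol apart, which counts as about the same, and the exo meta path and the endo meta path lie too close to name a winner. Across the pairings, the barrier in electronic energy above the separated molecules at ωB97M-V/def2-TZVP//B3LYP-D3(BJ)/def2-SVP in the gas phase of the endo ortho path lies 10.3 kcal/mol above that of the exo meta path. Between the two exo paths, the barrier in electronic energy above the separated molecules at ωB97M-V/def2-TZVP//B3LYP-D3(BJ)/def2-SVP in the gas phase of the exo ortho path lies 13.2 kcal/mol above that of the exo meta path.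

Next comes the state of the new bonds at each transition state; the charges are IAO charges and the bond orders are of Wiberg's kind, in the IAO basis, at B3LYP-D3(BJ)/def2-SVP. The transition state is central in all four paths. Start with the meta pairing. C2-C3 has covered 67% of the way to its product bond order at the transition state of the endo meta path, and C1-O7 has covered 28% of the way to its product bond order. At the transition state of the endo meta path, C1-O7 is less advanced than C2-C3. The exo partner has its own figures: C2-C3 has covered 68% of the way to its product bond order at the transition state of the exo meta path, and C1-O7 has covered 27% of the way to its product bond order. C2-C3 is further along than C1-O7 at the transition state of the exo meta path. The ortho pairing has its own two new bonds, C1-C3 and C2-O7. C1-C3 has covered 59% of the way to its product bond order at the transition state of the endo ortho path, and C2-O7 has covered 41% of the way to its product bond order. C1-C3 has covered 60% of the way to its product bond order at the transition state of the exo ortho path, and C2-O7 has covered 44% of the way to its product bond order.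

The charge on C3 comes next. In rising order of the charge on C3 at the transition state: the exo ortho path, 0.11 e, and the endo ortho path, 0.12 e, about the same; the endo meta path, 0.15 e, and the exo meta path, 0.15 e, about the same. Does the charge on C3 go along with the barrier here? Among the four paths, in every pair that differs in both, the lower barrier in electronic energy above the separated molecules at ωB97M-V/def2-TZVP//B3LYP-D3(BJ)/def2-SVP in the gas phase goes with the more positive charge on C3 at the transition state; in one further pair the barrier differs though that charge does not. The charge on O7 comes next. In rising order of the charge on O7 at the transition state: the exo meta path, -0.58 e, and the endo meta path, -0.56 e, about the same; the endo ortho path, -0.48 e, and the exo ortho path, -0.48 e, about the same. Does the charge on O7 go along with the barrier here? Among the four paths, in every pair that differs in both, the lower barrier in electronic energy above the separated molecules at ωB97M-V/def2-TZVP//B3LYP-D3(BJ)/def2-SVP in the gas phase goes with the more negative charge on O7 at the transition state; in one further pair the barrier differs though that charge does not. Now the reaction energies. In rising order of the reaction energy in electronic energy between the separate, relaxed molecules of the two sides at ωB97M-V/def2-TZVP//B3LYP-D3(BJ)/def2-SVP in the gas phase: the exo meta path, -8.0 kcal/mol, and the endo meta path, -7.4 kcal/mol, about the same; the endo ortho path, -3.2 kcal/mol; the exo ortho path, -2.1 kcal/mol. Does the reaction energy go along with the barrier here? Among the four paths, in every pair that differs in both, the lower barrier in electronic energy above the separated molecules at ωB97M-V/def2-TZVP//B3LYP-D3(BJ)/def2-SVP in the gas phase goes with the lower reaction energy between the separate, relaxed molecules of the two sides.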